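`C=C[N:4]=[N+:3]=[N-:6].C/[CH:5]=[CH:9]/CO`

The ring of atoms in which the bonds change at the saddle point has five members, N4, N3, N6, C5 and C9, and it comes out of this reaction: `C=C[N:4]=[N+:3]=[N-:6].C/[CH:5]=[CH:9]/CO>>C=C[N:4]1[N:3]=[N:6][C@@H:5](C)[C@@H:9]1CO`. As drawn, from left to right, this step is a 1,3-dipolar cycloaddition of an azide to an alkene. On the left stands an azide whose N4 carries a vinyl group. Its partner is an alkene with a methyl group on C5 and a hydroxymethyl group on C9. Two bonds form, N4-C9 and N6-C5. N4-N3 and C9-C5 each drop to a single bond. The product is a five-membered ring that holds all three nitrogens and both alkene carbons, with the vinyl group still on N4.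

Before I plan around this step, I want two things from the calculation. How high is the barrier? How far does that number differ from level to level?

The saddle point and the minima on both sides were optimised at B3LYP-D3(BJ)/def2-SVP, and every other level is a single point on those geometries. Energies are given in electronic energy at B3LYP-D3(BJ)/def2-SVP in the gas phase and a barrier is counted from the separated molecules, unless something else is named. Take the other levels one at a time, and ask what each does to the barrier. First, going from B3LYP-D3(BJ)/def2-SVP to M06-2X/def2-TZVP//B3LYP-D3(BJ)/def2-SVP, in electronic energy in the gas phase, raises the barrier, counted from the separated molecules, by 8.5 kcal/mol. The next single point keeps the basis set of the geometry and changes the functional. Here, going from B3LYP-D3(BJ)/def2-SVP to PBE0-D3(BJ)/def2-SVP//B3LYP-D3(BJ)/def2-SVP, in electronic energy in the gas phase, moves the barrier, counted from the separated molecules, by 0.3 kcal/mol: the two values count as about the same. The remaining single point changes both the functional and the basis set. In this case, going from B3LYP-D3(BJ)/def2-SVP to ωB97X-D/6-311+G(d,p)//B3LYP-D3(BJ)/def2-SVP, in electronic energy in the gas phase, raises the barrier, counted from the separated molecules, by 4.7 kcal/mol.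

Now for the barriers themselves, beginning with the geometry's own level. Level after level on the same structures (the saddle point and the minima on both sides, from B3LYP-D3(BJ)/def2-SVP), the barrier in electronic energy above the separated molecules in the gas phase reads 14.2 kcal/mol at B3LYP-D3(BJ)/def2-SVP, 22.7 kcal/mol at M06-2X/def2-TZVP, 14.5 kcal/mol at PBE0-D3(BJ)/def2-SVP and 18.9 kcal/mol at ωB97X-D/6-311+G(d,p).

And once the ring is closed, how much energy has the step released at each level? The calculation gives the step a reaction energy of -32.9 kcal/mol in electronic energy between the separate, relaxed molecules of the two sides at B3LYP-D3(BJ)/def2-SVP in the gas phase. The first single point on those two ends brings a reaction energy of -33.0 kcal/mol in electronic energy between the separate, relaxed molecules of the two sides at M06-2X/def2-TZVP//B3LYP-D3(BJ)/def2-SVP in the gas phase. Then comes a reaction energy of -40.4 kcal/mol in electronic energy between the separate, relaxed molecules of the two sides at PBE0-D3(BJ)/def2-SVP//B3LYP-D3(BJ)/def2-SVP in the gas phase. The remaining entry is a reaction energy of -37.2 kcal/mol in electronic energy between the separate, relaxed molecules of the two sides at ωB97X-D/6-311+G(d,p)//B3LYP-D3(BJ)/def2-SVP in the gas phase.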